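`Fc1ccc([N:5]=[N+:7]=[N-:6])cc1.O=C1NC(=O)[CH:1]=[CH:3]1`

Both reactions share one ring partner and one azide chain of N5, N7 and N6, as the 4-fluorophenyl case shows: `Fc1ccc([N:5]=[N+:7]=[N-:6])cc1.O=C1NC(=O)[CH:1]=[CH:3]1>>O=C1NC(=O)[C@H:1]2[N:6]=[N:7][N:5](c3ccc(F)cc3)[C@@H:3]12`. The double bond of the ring lies between C1 and C3. Two bonds form, N5-C3 and N6-C1. C1-C3 drops to a single bond. N5-N7 drops to a single bond as well. The ring partner itself is the same in both reactions, and so is the pairing of atoms.

One group differs. In the reaction above, N5 carries a 4-fluorophenyl group. In the other reaction it carries a methylsulfonyl group: `CS(=O)(=O)[N:5]=[N+:7]=[N-:6].O=C1NC(=O)[CH:1]=[CH:3]1>>CS(=O)(=O)[N:5]1[N:7]=[N:6][C@@H:1]2C(=O)NC(=O)[C@H:3]12`. The varied group therefore sits directly on an atom that gains a bond in this step.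

How high is the barrier in each member? Does the exchange on N5 reach the two new bonds at the transition state, or does it show up in the charges? Where does each step end?

The barrier comes first. Energies are given in electronic energy at ωB97M-V/def2-TZVP//B3LYP-D3(BJ)/def2-SVP in the gas phase and a barrier is counted from the separated molecules, unless something else is named. In the calculation, from the methylsulfonyl member to the 4-fluorophenyl member the barrier in electronic energy above the separated molecules at ωB97M-V/def2-TZVP//B3LYP-D3(BJ)/def2-SVP in the gas phase goes down by 3.5 kcal/mol, from 19.1 kcal/mol to 15.6 kcal/mol.

Now the transition states, where the reacting atoms form a ring of five atoms in each member. Bond orders are Wiberg bond orders in the IAO basis and charges are IAO charges, at B3LYP-D3(BJ)/def2-SVP.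

The group sits on N5, and the bond to ask about is N5-C3. Its partner bond is N6-C1. How far has each of them come in the two members, and what charge do the two carbons carry? The two members are about the same in the share of its change in bond order that N5-C3 has made, the share of its change in bond order that N6-C1 has made, the charge on C3 and the charge on C1, all at the transition state.

What about N5 itself, the atom that bears the group? The charge on N5 at the transition state of the methylsulfonyl member, -0.42 e, is more negative than that at the transition state of the 4-fluorophenyl member, -0.15 e.

Does the other terminus of the azide chain differ as well? At that end, the charge on N6 at the transition state of the 4-fluorophenyl member, -0.13 e, is more negative than that at the transition state of the methylsulfonyl member, -0.10 e.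

Where does each step end, once the ring has closed? The reaction energy in electronic energy between the separate, relaxed molecules of the two sides at ωB97M-V/def2-TZVP//B3LYP-D3(BJ)/def2-SVP in the gas phase for the 4-fluorophenyl member, -28.6 kcal/mol, is lower than that for the methylsulfonyl member, -25.7 kcal/mol.

And the two barriers at the level of the geometries? The barrier in electronic energy above the separated molecules at B3LYP-D3(BJ)/def2-SVP in the gas phase for the methylsulfonyl member, 10.2 kcal/mol, and that for the 4-fluorophenyl member, 9.6 kcal/mol, are about the same.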